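What is "the barrier" of this one saddle point, and what does that figure become when the kind of energy or the level of theory changes?

In the alkyne `C[C:3]#[CH:4]` a methyl group sits on C3 and a hydrogen on C4, with C3 and C4 joined by a triple bond. In the sulfenic acid `C[S:1][OH:6]` a methyl group sits on S1, and S1 also carries O6, which bears H6. The product as drawn is `C/[CH:3]=[CH:4]/[S@:1](C)=[O:6]`. Reading the two sides against each other, C3-H6 and C4-S1 form and O6-H6 breaks. H6 thus passes from oxygen to carbon, C3-C4 drops from a triple to a double bond, and sulfur ends up on the terminal carbon with its methyl group and a double bond to O6. The step drawn here, read from left to right, is a syn addition of a sulfenic acid to an alkyne over five centres, giving the vinyl sulfoxide.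

How high is the saddle point above the separated molecules, and what do other kinds of energy and other levels make of that height? Throughout, the level is ωB97M-V/def2-TZVP//B3LYP-D3(BJ)/def2-SVP in the gas phase and the energies are given in electronic energy, unless something else is named; a barrier is counted from the separated molecules. The starting figure is a 16.9 kcal/mol barrier at ωB97M-V/def2-TZVP//B3LYP-D3(BJ)/def2-SVP in the gas phase, in electronic energy, above the separated molecules.

Now the kinds of energy, one at a time. Including the zero-point term gives a 15.9 kcal/mol barrier at ωB97M-V/def2-TZVP//B3LYP-D3(BJ)/def2-SVP in the gas phase, in electronic energy with zero-point energy, above the separated molecules. At the level of the geometry, going from electronic energy to electronic energy with zero-point energy at B3LYP-D3(BJ)/def2-SVP in the gas phase moves the barrier, counted from the separated molecules, by 1.0 kcal/mol, which counts as about the same. The next kind gives a 15.1 kcal/mol barrier at ωB97M-V/def2-TZVP//B3LYP-D3(BJ)/def2-SVP in the gas phase, in enthalpy, above the separated molecules, and going from electronic energy to enthalpy at B3LYP-D3(BJ)/def2-SVP in the gas phase lowers the barrier, counted from the separated molecules, by 1.8 kcal/mol.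

The free energy of activation is the free energy of the saddle point minus that of the separated molecules in their chosen standard state. The harmonic treatment gives a 26.7 kcal/mol barrier at ωB97M-V/def2-TZVP//B3LYP-D3(BJ)/def2-SVP in the gas phase, in free energy (harmonic, 1 atm), above the separated molecules. For the same kind of energy on the geometry's level, going from electronic energy to free energy (harmonic, 1 atm) at B3LYP-D3(BJ)/def2-SVP in the gas phase raises the barrier, counted from the separated molecules, by 9.8 kcal/mol. Treating the low modes differently gives a 26.8 kcal/mol barrier at ωB97M-V/def2-TZVP//B3LYP-D3(BJ)/def2-SVP in the gas phase, in free energy (low modes after Grimme, 1 atm), above the separated molecules. A change of standard state then gives a 24.8 kcal/mol barrier at ωB97M-V/def2-TZVP//B3LYP-D3(BJ)/def2-SVP in the gas phase, in free energy (harmonic, 1 M), above the separated molecules, and with both changes the answer is a 25.0 kcal/mol barrier at ωB97M-V/def2-TZVP//B3LYP-D3(BJ)/def2-SVP in the gas phase, in free energy (low modes after Grimme, 1 M), above the separated molecules.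

What happens when the structures stay fixed and only the method changes? Here one set of structures, the saddle point and the minima on both sides as optimised at B3LYP-D3(BJ)/def2-SVP, gives a barrier in electronic energy above the separated molecules in the gas phase of 11.3 kcal/mol at B3LYP-D3(BJ)/def2-SVP, 16.7 kcal/mol at M06-2X/6-31G(d), 9.2 kcal/mol at PBE0-D3(BJ)/def2-TZVP, 19.7 kcal/mol at ωB97X-D/6-311+G(d,p) and 16.9 kcal/mol at ωB97M-V/def2-TZVP. Taking the methods in turn, set against B3LYP-D3(BJ)/def2-SVP, M06-2X/6-31G(d)//B3LYP-D3(BJ)/def2-SVP raises the barrier, counted from the separated molecules, by 5.4 kcal/mol, both in electronic energy in the gas phase. Next, set against B3LYP-D3(BJ)/def2-SVP, PBE0-D3(BJ)/def2-TZVP//B3LYP-D3(BJ)/def2-SVP lowers the barrier, counted from the separated molecules, by 2.1 kcal/mol, both in electronic energy in the gas phase. Then, set against B3LYP-D3(BJ)/def2-SVP, ωB97X-D/6-311+G(d,p)//B3LYP-D3(BJ)/def2-SVP raises the barrier, counted from the separated molecules, by 8.4 kcal/mol, both in electronic energy in the gas phase.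

Where does the step lead?

The path ends with a reaction energy of -16.6 kcal/mol at B3LYP-D3(BJ)/def2-SVP in the gas phase, in electronic energy, between the minima at the two ends of the path.

The same path shows a reaction energy of -24.1 kcal/mol at ωB97M-V/def2-TZVP//B3LYP-D3(BJ)/def2-SVP in the gas phase, in electronic energy, between the minima at the two ends of the path.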